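Let me start with what is drawn. `O=[N+]([O-])/[CH:9]=[CH:3]/[CH:6]=[CH2:4]` carries a nitro group on C9. C9 is double-bonded to C3, C3 is joined to C6, and C6 is double-bonded to C4, a methylene end. The other molecule is `Brc1ccc(C[CH:7]=[O:5])cc1`. It is an aldehyde: C7 is double-bonded to O5, and C7 also bears a benzyl group with bromine on its ring. The diene ends are C9 and C4. The carbonyl ends are C7 and O5.

I write one way out in full: `O=[N+]([O-])/[CH:9]=[CH:3]/[CH:6]=[CH2:4].Brc1ccc(C[CH:7]=[O:5])cc1>>O=[N+]([O-])[C@H:9]1[CH:3]=[CH:6][CH2:4][O:5][C@H:7]1Cc1ccc(Br)cc1`. That is the ortho pairing, where C9-C7 forms and C4-O5 forms. The meta pairing swaps the ends, where C4-C7 forms and C9-O5 forms. Two bonds form on every path. C3-C6 rises to a double bond. C9-C3, C6-C4 and C7-O5 drop to single bonds.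

There is a second fork: each pairing comes as endo or exo. That makes four paths. Their products are `O=[N+]([O-])[C@H]1C=CCO[C@H]1Cc1ccc(Br)cc1` for endo ortho, `O=[N+]([O-])[C@H]1C=CC[C@@H](Cc2ccc(Br)cc2)O1` for endo meta, `O=[N+]([O-])[C@H]1C=CC[C@H](Cc2ccc(Br)cc2)O1` for exo meta and `O=[N+]([O-])[C@H]1C=CCO[C@@H]1Cc1ccc(Br)cc1` for exo ortho. Each product holds a six-membered ring.

From the structures one would expect the nitro group to decide the pairing. The forecaster reasoned that O5 would reach for C4. It reasoned that this attack would build negative character at C9, beside the nitro group. The meta paths should mismatch the polarities at both ends. The ortho paths should carry the lower barriers. The forecaster mistakenly thought that the benzyl group on C7 had no π system to offer the diene; its ring is a π system, though not conjugated with the carbonyl. The forecaster expected that exo would edge out endo in each pair. The forecaster judged that the barriers would rank exo ortho, endo ortho, exo meta, endo meta.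

For the energies, unless the sentence names something else, read every energy as electronic energy at ωB97M-V/def2-TZVP on geometries from B3LYP-D3(BJ)/def2-SVP in the gas phase and every barrier as measured from the separated molecules. The blind forecast that the barriers would rise in the order the exo ortho path, the endo ortho path, the exo meta path and the endo meta path holds as far as the calculation tells them apart: in rising order of the barrier in electronic energy above the separated molecules at ωB97M-V/def2-TZVP//B3LYP-D3(BJ)/def2-SVP in the gas phase: the endo ortho path, 20.2 kcal/mol, and the exo ortho path, 20.5 kcal/mol, about the same; the endo meta path, 25.1 kcal/mol, and the exo meta path, 25.8 kcal/mol, about the same.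

I hold the ortho pair side by side. The barrier in electronic energy above the separated molecules at ωB97M-V/def2-TZVP//B3LYP-D3(BJ)/def2-SVP in the gas phase of the endo ortho path and that of the exo ortho path lie 0.3 kcal/mol apart, which counts as about the same. The endo ortho path and the exo ortho path lie too close to name a winner.

Now I cross the fork. The barrier in electronic energy above the separated molecules at ωB97M-V/def2-TZVP//B3LYP-D3(BJ)/def2-SVP in the gas phase of the endo ortho path lies 4.9 kcal/mol below that of the endo meta path. In the calculation, the barrier in electronic energy above the separated molecules at ωB97M-V/def2-TZVP//B3LYP-D3(BJ)/def2-SVP in the gas phase of the exo meta path lies 5.6 kcal/mol above that of the endo ortho path.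

What do the saddle points look like? The bond orders are of Wiberg's kind, in the IAO basis, at B3LYP-D3(BJ)/def2-SVP. I go through them one at a time.

The optimised structure has C9-C7 at 2.11 Å and C4-O5 at 1.94 Å at the transition state of the endo ortho path. C9-C7 has covered 44% of the way to its product bond order, and C4-O5 has covered 42% of the way to its product bond order.

The exo counterpart has C9-C7 at 2.16 Å and C4-O5 at 1.93 Å at the transition state of the exo ortho path. C9-C7 has covered 41% of the way to its product bond order, and C4-O5 has covered 43% of the way to its product bond order. At the transition state of the exo ortho path, C4-O5 and C9-C7 are about equally far along.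

On the meta side I find C4-C7 at 1.97 Å and C9-O5 at 2.04 Å at the transition state of the endo meta path. C4-C7 has covered 52% of the way to its product bond order, and C9-O5 has covered 32% of the way to its product bond order. At the transition state of the endo meta path, C9-O5 is less advanced than C4-C7.

The exo counterpart there has C4-C7 at 2.02 Å and C9-O5 at 2.00 Å at the transition state of the exo meta path. C4-C7 has covered 49% of the way to its product bond order, and C9-O5 has covered 35% of the way to its product bond order.

One statement covers the position of all of them: the transition state is central in all four paths.

The product side is left. Computed for the four products, in rising order of the reaction energy in electronic energy between the separate, relaxed molecules of the two sides at ωB97M-V/def2-TZVP//B3LYP-D3(BJ)/def2-SVP in the gas phase: the exo meta path, -33.0 kcal/mol; the endo meta path, -30.3 kcal/mol, and the exo ortho path, -29.5 kcal/mol, about the same; the endo ortho path, -27.9 kcal/mol.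

Does the reaction energy go along with the barrier here?

Among the four paths, in every pair that differs in both, the lower barrier in electronic energy above the separated molecules at ωB97M-V/def2-TZVP//B3LYP-D3(BJ)/def2-SVP in the gas phase goes with the higher reaction energy between the separate, relaxed molecules of the two sides; in one further pair the barrier differs though the reaction energy does not.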